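Let me start from the drawing: `C/[CH:5]=[N+:3](/C)[O-:4].C[C:1]#[C:6]C1OCCO1>>C[C@@H:5]1[N:3](C)[O:4][C:1](C)=[C:6]1C1OCCO1`. I read the left side atom by atom. C5 carries a methyl group and one hydrogen. C5 is double-bonded to N3. N3 carries a methyl group and O4. N3 bears the formal positive charge, and O4 bears the formal negative charge. Now the other partner. C1 and C6 share a triple bond. C1 carries a methyl group. C6 carries a five-membered ring with two oxygens, attached through the ring carbon that stands between those oxygens.

As drawn, from left to right, this step is a 1,3-dipolar cycloaddition of a nitrone to an alkyne.

Now the right side. I see two new bonds: C5-C6 and O4-C1. C5-C6 forms between the carbon with the methyl group and hydrogen and the carbon with the side ring. O4-C1 forms between the oxygen and the carbon with the methyl group. I trace the new ring: C5, N3, O4, C1, C6, and back to C5. That makes five atoms. C5-N3 drops to a single bond. C6-C1 is triple on the left and double on the right. The formal charges on N3 and O4 are gone on the right. C5 now holds four different neighbours: hydrogen, a methyl group, N3 and C6. The side ring stays as drawn on both sides, so I set it aside.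

That is all the drawing gives me. I need my conventions now. Energies are given in electronic energy at B3LYP-D3(BJ)/def2-SVP in the gas phase and a barrier is counted from the complex of the two partners, unless something else is named. The charges are IAO charges and the bond orders are of Wiberg's kind, in the IAO basis.

I look at the gaps C5-C6 and O4-C1. In the calculation, 4% of the way along the stretch of the path in which the bonds change, the electronic energy at B3LYP-D3(BJ)/def2-SVP in the gas phase lies 10.2 kcal/mol above the complex of the two partners; C5-C6 measures 2.64 Å (bond order 0.06), O4-C1 measures 2.53 Å (0.06).

Where does the transition state lie? 41% of the stretch of the path in which the bonds change lies before the transition state.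

How far have the forming bonds come there? Early or late is judged here by the bond orders: on average the two forming bonds have come 31% of their way at the transition state (early under 40%, late over 60%), which makes it early; the place on the way, in per cent of the stretch, is a second measure.

How high is the pass? The climb comes out as a barrier of 17.8 kcal/mol at B3LYP-D3(BJ)/def2-SVP in the gas phase, in electronic energy, above the complex of the two partners, beside a barrier of 19.9 kcal/mol at ωB97M-V/def2-TZVP//B3LYP-D3(BJ)/def2-SVP in the gas phase, in electronic energy, above the complex of the two partners.

I commit to the shape of the profile as well: the path has a single stage.

I return to C5-C6 and O4-C1. In the calculation, 74% of the way along the stretch of the path in which the bonds change, the electronic energy at B3LYP-D3(BJ)/def2-SVP in the gas phase lies 0.6 kcal/mol below the complex of the two partners; C5-C6 measures 1.75 Å (bond order 0.80), O4-C1 measures 1.80 Å (0.70).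

The point at 74% of that stretch is not the path's end: its energy stands 40.5 kcal/mol above the minimum at the product end of the path. The step carries a reaction energy of -41.1 kcal/mol at B3LYP-D3(BJ)/def2-SVP in the gas phase, in electronic energy, between the minima at the two ends of the path.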